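The reactant `[N-]=[N+]=NC(=O)C1(C=O)CC1` carries two carbonyl-bearing groups on one carbon of a three-membered carbon ring: a formyl group and an acyl azide group. With labels on the reacting atoms, the step is drawn as `O=C[C:8]1([C:2](=O)[N:3]=[N+:6]=[N-:1])CC1>>[N:1]#[N:6].O=C[C:8]1([N:3]=[C:2]=O)CC1`. The step drawn here, read from left to right, is a Curtius rearrangement.

C8 is the substituted ring carbon. It holds no hydrogen and has four carbon neighbours: the two methylene carbons of the ring, the formyl carbon and C2. C2 is the carbonyl carbon of the acyl azide group, with a doubly bonded oxygen and single bonds to C8 and N3. N3 is the inner nitrogen of a chain of three nitrogen atoms, singly bonded to C2 and doubly bonded to N6. N6, the central atom of the chain, carries a formal positive charge. N1, at the end of the chain, is doubly bonded to N6 and carries a formal negative charge, and the molecule as a whole is neutral.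

Two bonds break in this step, C8-C2 and N3-N6, and one bond forms, C8-N3. In the same step, C2-N3 rises to a double bond and N6-N1 rises to a triple bond. The ring, the formyl group and the oxygen on C2 have the same connections on both sides of the drawn reaction.

The products are dinitrogen `[N:1]#[N:6]`, made up of N6 and N1, and the isocyanate `O=[C:2]=[N:3][C:8]1(C=O)CC1`. In the isocyanate, C8 bears N3 in the position that C2 held in the reactant, and C2 now stands between N3 and its oxygen, with a double bond to each. Neither product carries a formal charge.

In this class one molecule passes through the saddle point; level, geometries and harmonic frequencies: B3LYP-D3(BJ)/def2-SVP; an ideal gas, 298.15 K, 1 atm; barriers count from the reactant at its lowest located minimum. Added here are the changes in zero-point energy and thermal enthalpy and the entropy term, which is minus the temperature times the change in entropy. This reaction's barrier: 40.3 kcal/mol in electronic energy, 35.9 kcal/mol in free energy; the correction is -4.4 kcal/mol. One molecule keeps its translation and nearly all its rotation: the entropy term alone comes to -1.8 kcal/mol. In the 220 reactions counted for this class the median correction is -3.6 kcal/mol, four in five from -4.9 kcal/mol to -3.1 kcal/mol; here it lies inside that range. What to try on a further reaction of the class: take off 3.6 kcal/mol, allow a margin of 1.3 kcal/mol; at least four cases in five stayed inside that. Here: 36.7 kcal/mol with the median correction, 35.9 kcal/mol by the calculation: 0.8 kcal/mol apart, inside the margin.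

How often such an estimate holds was counted on some computed cases of the class; for further cases it may hold less often.

This step's electronic barrier is better taken from ωB97M-V/def2-TZVP, which on the same geometries gives 31.7 kcal/mol.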